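What could the forecaster see, and what not? It had the drawn structures, the bonds that change, the level and the medium; it had no number from the calculation. The reaction as drawn is `CC(=O)N(C)[c:2]1ccc[c:5]([O:9][CH2:8][CH:7]=[CH2:3])[cH:6]1>>CC(=O)N(C)[C:2]1=CC=C[C:5](=[O:9])[C@H:6]1[CH2:3][CH:7]=[CH2:8]`.

As drawn, from left to right, this step is a Claisen-type [3,3]-sigmatropic rearrangement of an allyl vinyl or allyl aryl ether, sulfide or amine.

Read the left side with care. Ring carbon C5 bears O9, and O9 carries the allyl chain C8, C7, C3, with its double bond between C7 and C3. C6 is the ring carbon between C5 and C2, and C2 bears the amide group through its nitrogen. On the right side, C6-C3 forms and O9-C8 breaks. C5-O9 rises to a double bond, which makes O9 a carbonyl oxygen. C7-C3 drops to a single bond, and C8-C7 rises to a double bond. C6 now carries one hydrogen and the allyl chain. Three things have to be known: how high the barrier is, how long the two reacting bonds are at the saddle point, and where on the path that saddle point lies.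

The forecaster reasoned that the ring would fight the reaction, because its benzene sextet would be lost in the cyclohexadienone product. That loss should raise the barrier above that of a simple aliphatic allyl vinyl ether. It expected the boat shape of the six-atom array to add to the cost. The amide group beside C6 should add a little more, and it should offer no strong acceleration. From these points the forecaster inferred a figure for the barrier. For the geometry, the forecaster expected O9-C8 to be stretched well beyond a normal single bond. It reasoned that C6-C3 would be longer still, since carbon-carbon bonds should form over longer distances than carbon-oxygen bonds break. The loss of the sextet should push the transition state later than in aliphatic cases. Yet the forecaster concluded that the transition state would be central.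

How high is the climb? The setting, unless another is named: enthalpy, B3LYP-D3(BJ)/def2-SVP, the gas phase, with a barrier measured from the reactant at its lowest located minimum. The transition state computed for this step is a boat. The two ends of the path come into view with an 8.9 kcal/mol reaction energy at B3LYP-D3(BJ)/def2-SVP in the gas phase, in enthalpy, between the reactant and the product, each at its lowest located minimum. How much does the barrier depend on the method? One value is a barrier of 34.4 kcal/mol at B3LYP-D3(BJ)/def2-TZVP//B3LYP-D3(BJ)/def2-SVP in the gas phase, in enthalpy, above the reactant at its lowest located minimum. A second value is a barrier of 39.0 kcal/mol at PBE0-D3(BJ)/def2-TZVP//B3LYP-D3(BJ)/def2-SVP in the gas phase, in enthalpy, above the reactant at its lowest located minimum. A third is a barrier of 43.5 kcal/mol at ωB97M-V/def2-TZVP//B3LYP-D3(BJ)/def2-SVP in the gas phase, in enthalpy, above the reactant at its lowest located minimum. The reference figure is a barrier of 36.1 kcal/mol at B3LYP-D3(BJ)/def2-SVP in the gas phase, in enthalpy, above the reactant at its lowest located minimum, and the blind forecast of 37.0 kcal/mol for the barrier in enthalpy above the reactant at its lowest located minimum at B3LYP-D3(BJ)/def2-SVP in the gas phase lies 0.9 kcal/mol over the calculated value and counts as a hit.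

Now the saddle point itself, which carries a single imaginary frequency of 325i cm-1. How far apart do the reacting atoms stand? The new bond ends the path with C6-C3 measuring 1.57 Å at the product end of the path. At the saddle point the calculation has C6-C3 measuring 2.28 Å at the transition state, and the forecast of 2.25 Å for C6-C3 is 0.03 Å shorter than the calculated value and counts as a hit. The bond that breaks starts from O9-C8 measuring 1.43 Å at the reactant end of the path. The optimised saddle point has O9-C8 measuring 2.23 Å at the transition state, and the forecast of 2.02 Å for O9-C8 is 0.21 Å shorter than the calculated value.

Lengths alone leave open how far each bond has come. The bond orders are of Wiberg's kind, in the IAO basis and the charges are IAO charges. The charge on the oxygen runs from -0.34 e on O9 at the reactant end of the path to -0.46 e on O9 at the transition state. At the other end of that bond the charge runs from -0.04 e on C8 at the reactant end of the path to -0.16 e on C8 at the transition state. The two reacting bonds stand at a bond order of 0.33 for C6-C3 and a bond order of 0.24 for O9-C8. Elsewhere in the array the computed values are a bond order of 1.47 for C5-O9, a bond order of 1.54 for C8-C7 and a bond order of 1.42 for C7-C3. C6-C3 has made 35% of its change in bond order, and O9-C8 has made 74% of its change in bond order. The path has a single stage, with a synchronicity of 0.64 at the transition state. The two forming and breaking bonds have made 55% of their change in bond order on average at the transition state. The blind forecast that the transition state would be central holds: the transition state is central.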